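Which groups sit on the reacting atoms of `O=[C:1]([N:6]=[N+:3]=[N-:5])[c:8]1ccoc1>>[N:5]#[N:3].O=[C:1]=[N:6][c:8]1ccoc1`? The step drawn here, read from left to right, is a Curtius rearrangement.

What is the molecule on the left? It is an acyl azide of furan. The ring has five atoms, one of them oxygen. C8 is the ring carbon that bears the acyl group, two bonds from the ring oxygen. C1 is the carbonyl carbon of that group, and it carries the azide chain through N6. The chain runs from N6 through N3 to N5, with a formal positive charge on N3 and a formal negative charge on N5.

What stands on the right? There are two molecules. One is dinitrogen, made of N3 and N5. The other is an isocyanate on the furan ring, in which C8 bears N6.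

Which bonds are new, and which are gone? C8-N6 forms. C8-C1 breaks, and N6-N3 breaks. As drawn, C1-N6 rises to a double bond, and N3-N5 rises to a triple bond.

What does C1 carry on the right? It stands between its oxygen and N6, with a double bond to each. The two formal charges of the azide chain are gone from the drawing.

The class is one in which one molecule becomes two; each reaction energy is the difference between the separate, relaxed molecules of the two sides: what the product side has, less what the reactant side has; geometries, harmonic frequencies and energies are all computed at B3LYP-D3(BJ)/def2-SVP in the gas phase; 298.15 K, every species an ideal gas at 1 atm. For this step the calculation gives a reaction energy of -41.3 kcal/mol in electronic energy and of -54.1 kcal/mol in free energy: its correction is -12.8 kcal/mol. One molecule ends as two, so vibration has turned into free motion: the entropy term alone comes to -11.0 kcal/mol; the rest of the correction, -1.8 kcal/mol, is zero-point energy and thermal enthalpy. Whatever the class, over 8,144 computed steps in which one molecule becomes two, the largest with 24 non-hydrogen atoms, the corrections centre on a median of -15.1 kcal/mol, with four in five between -17.1 kcal/mol and -13.3 kcal/mol; a step of an unknown class can go by this: take 15.1 kcal/mol off its electronic reaction energy, give or take 2.0 kcal/mol. The margin is too narrow for some kinds of splitting, though, which take off about 18 kcal/mol. Counting this class alone, 224 steps give a median correction of -12.7 kcal/mol, four in five between -13.3 kcal/mol and -12.0 kcal/mol; the step told here stands inside that range. The class's rule gives a further step's reaction energy in free energy as its electronic reaction energy less 12.7 kcal/mol, give or take 0.7 kcal/mol, that range's farthest reach from its median; it is the correction's spread that the margin measures: how accurate the reaction energy is at this level is another matter. For this step the count of molecules alone leads to -56.4 kcal/mol, the calculation to -54.1 kcal/mol: a gap of 2.3 kcal/mol, outside the count's margin of 2.0 kcal/mol. With the class's median instead, -41.3 kcal/mol less 12.7 kcal/mol makes -54.0 kcal/mol, 0.1 kcal/mol away from the computed -54.1 kcal/mol, inside the class's margin of 0.7 kcal/mol; here the class's rule comes nearer. B3LYP-D3(BJ)/def2-SVP puts this step's electronic reaction energy too high: on the same geometries ωB97M-V/def2-TZVP gives -49.6 kcal/mol.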